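Take the step `C[SiH:5](C)[C@H:9]1[CH:2]=[CH:6][CH:4]=[C:7]1c1ccccc1F>>C[SiH:5](C)[C@@:7]1(c2ccccc2F)[CH:9]=[CH:2][CH:6]=[CH:4]1`. Both sides hold a five-membered carbon ring. On the left, the dimethylsilyl group stands on C9, the only saturated ring carbon, beside one hydrogen. The neighbouring ring carbon, C7, carries the fluorophenyl group and has a double bond to C4. On the right, silicon and the fluorophenyl group both stand on C7, and C9 now has a double bond to C2. To get there, Si5-C9 breaks and Si5-C7 forms, C9-C2 and C4-C6 rise to double bonds, and C7-C4 and C6-C2 drop to single bonds.

The step drawn here, read from left to right, is a [1,5]-sigmatropic shift of a silyl group around a cyclopentadiene ring.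

The forecaster pictured the large orbitals of silicon bridging C9 and C7 in the transition state. It thought the geometric cost would be small with those two carbons already held close in the ring. One would expect the product to lie above the reactant, since the aryl group would lose its conjugation with the diene and C7 would become a quaternary centre. The forecaster concluded that such an uphill step should nudge the barrier slightly upward.

How high is the climb, then? The level is ωB97M-V/def2-TZVP//B3LYP-D3(BJ)/def2-SVP in the gas phase and the energies are given in electronic energy, unless something else is named; a barrier is counted from the reactant at its lowest located minimum. For this step the calculation arrives at a barrier in electronic energy above the reactant at its lowest located minimum at ωB97M-V/def2-TZVP//B3LYP-D3(BJ)/def2-SVP in the gas phase that comes to 15.4 kcal/mol. The blind forecast of 17.0 kcal/mol for the barrier in electronic energy above the reactant at its lowest located minimum at ωB97M-V/def2-TZVP//B3LYP-D3(BJ)/def2-SVP in the gas phase was 1.6 kcal/mol too high, which counts as a hit.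

The same saddle point can be quoted in other kinds of energy. Zero-point energy is the vibrational energy that a molecule keeps even at absolute zero. Counting it in gives a barrier in electronic energy with zero-point energy above the reactant at its lowest located minimum at ωB97M-V/def2-TZVP//B3LYP-D3(BJ)/def2-SVP in the gas phase that comes to 15.2 kcal/mol. The enthalpy version is a barrier in enthalpy above the reactant at its lowest located minimum at ωB97M-V/def2-TZVP//B3LYP-D3(BJ)/def2-SVP in the gas phase that comes to 14.7 kcal/mol. For free energy the calculation reports a barrier in free energy (harmonic, 1 atm) above the reactant at its lowest located minimum at ωB97M-V/def2-TZVP//B3LYP-D3(BJ)/def2-SVP in the gas phase that comes to 16.1 kcal/mol. Handling the low modes after Grimme leaves a barrier in free energy (low modes after Grimme, 1 atm) above the reactant at its lowest located minimum at ωB97M-V/def2-TZVP//B3LYP-D3(BJ)/def2-SVP in the gas phase that comes to 15.7 kcal/mol. Changing the standard state gives a barrier in free energy (harmonic, 1 M) above the reactant at its lowest located minimum at ωB97M-V/def2-TZVP//B3LYP-D3(BJ)/def2-SVP in the gas phase that comes to 16.1 kcal/mol, and with the Grimme treatment a barrier in free energy (low modes after Grimme, 1 M) above the reactant at its lowest located minimum at ωB97M-V/def2-TZVP//B3LYP-D3(BJ)/def2-SVP in the gas phase that comes to 15.7 kcal/mol. Going from electronic energy to free energy (low modes after Grimme, 1 M) at B3LYP-D3(BJ)/def2-SVP in the gas phase moves the barrier, counted from the reactant at its lowest located minimum, by 0.4 kcal/mol, which counts as about the same.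

One question remains: where does the count begin? Every barrier so far starts from the reactant at its lowest located minimum. The minimum at the reactant end of the path is a second starting point, and from it the calculation shows a barrier in electronic energy above the minimum at the reactant end of the path at ωB97M-V/def2-TZVP//B3LYP-D3(BJ)/def2-SVP in the gas phase that comes to 14.9 kcal/mol.

That leaves where the step leads. The step has a reaction energy in electronic energy between the minima at the two ends of the path at ωB97M-V/def2-TZVP//B3LYP-D3(BJ)/def2-SVP in the gas phase that comes to 5.6 kcal/mol. The same path has a reaction energy in electronic energy between the minima at the two ends of the path at B3LYP-D3(BJ)/def2-SVP in the gas phase that comes to 7.2 kcal/mol. The two sides have a reaction energy in electronic energy between the separate, relaxed molecules of the two sides at ωB97M-V/def2-TZVP//B3LYP-D3(BJ)/def2-SVP in the gas phase that comes to 5.8 kcal/mol. The blind forecast of 4.0 kcal/mol for the reaction energy in electronic energy between the separate, relaxed molecules of the two sides at ωB97M-V/def2-TZVP//B3LYP-D3(BJ)/def2-SVP in the gas phase was 1.8 kcal/mol too low, which counts as a hit.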